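`N#CC[C:6]#[N+:5][S-:1].C[C:4](C)=[N:7]C(F)(F)F`

Both reactions begin from the same molecule, `N#CC[C:6]#[N+:5][S-:1]`, in which S1 sits on N5, N5 is triply bonded to C6, and C6 carries a cyanomethyl group. Both partners also share two methyl groups on C4, with C4 doubly bonded to N7. The step as drawn for one member is `N#CC[C:6]#[N+:5][S-:1].C[C:4](C)=[N:7]C(F)(F)F>>C[C:4]1(C)[S:1][N:5]=[C:6](CC#N)[N:7]1C(F)(F)F`. C6-N7 forms, S1-C4 forms, N7-C4 drops to a single bond, N5-C6 drops to a double bond, and a ring closes through these atoms.

One thing differs: the group on N7. It is trifluoromethyl in `C[C:4](C)=[N:7]C(F)(F)F` and cyanomethyl in `C[C:4](C)=[N:7]CC#N`. That group stands directly on an atom of the new bond C6-N7, and one atom away from the new bond S1-C4. What has to be known? How high is each barrier, how long is each new bond at each transition state, and what charge do the reacting atoms carry there?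

Every energy in this account rests on one convention: unless something else is named, an energy here is an electronic energy at ωB97M-V/def2-TZVP on geometries from B3LYP-D3(BJ)/def2-SVP in the gas phase, and a barrier is counted from the separated molecules. With the group swapped, from the trifluoromethyl member to the cyanomethyl member the barrier in electronic energy above the separated molecules at ωB97M-V/def2-TZVP//B3LYP-D3(BJ)/def2-SVP in the gas phase goes down by 4.5 kcal/mol, from 2.2 kcal/mol to -2.3 kcal/mol.

An energy alone leaves the structures unseen, and the saddle points are what has to be inspected next. For those, by bond order is meant the Wiberg bond order in the IAO basis, by charge the IAO charge, at B3LYP-D3(BJ)/def2-SVP. Where do they lie on the path? The transition state is early in both members.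

The bond to ask about to begin with is the one whose end carries the group. In the optimised structures, C6-N7 at the transition state of the trifluoromethyl member, 2.07 Å, is longer than that bond at the transition state of the cyanomethyl member, 1.97 Å. What of S1-C4, one atom away from the group? S1-C4 at the transition state of the trifluoromethyl member, 2.70 Å, is shorter than that bond at the transition state of the cyanomethyl member, 3.08 Å. How far has each bond come inside its own member? At the transition state of the trifluoromethyl member, S1-C4 and C6-N7 are about equally far along, and C6-N7 is further along than S1-C4 at the transition state of the cyanomethyl member.

A sceptic checks the reacting atoms too. What charge do N7 and S1 carry? The charge on N7 at the transition state of the trifluoromethyl member, -0.34 e, is more negative than that at the transition state of the cyanomethyl member, -0.23 e, and the charge on S1 at the transition state of the trifluoromethyl member, -0.03 e, is more positive than that at the transition state of the cyanomethyl member, -0.17 e. The two carbons need the same check: the two members are about the same in the charge on C6 and the charge on C4, all at the transition state.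

Where does each step end? The reaction energy in electronic energy between the separate, relaxed molecules of the two sides at ωB97M-V/def2-TZVP//B3LYP-D3(BJ)/def2-SVP in the gas phase for the trifluoromethyl member, -47.6 kcal/mol, is higher than that for the cyanomethyl member, -52.6 kcal/mol. And what becomes of the two barriers at the level of the geometries? The barrier in electronic energy above the separated molecules at B3LYP-D3(BJ)/def2-SVP in the gas phase for the cyanomethyl member, -7.1 kcal/mol, is lower than that for the trifluoromethyl member, -2.9 kcal/mol.

Does the C6-N7 distance go along with the barrier in this pair?

In this pair the lower barrier in electronic energy above the separated molecules at ωB97M-V/def2-TZVP//B3LYP-D3(BJ)/def2-SVP in the gas phase goes with the shorter C6-N7 distance at the transition state.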